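`C[S@:3](=[O:7])[CH2:6][CH2:9]c1ccncc1`

Which of H9-O7, H9-C9 and C6-S3 must be made, and which broken, in `C[S@:3](=[O:7])[CH2:6][CH2:9]c1ccncc1>>C[S:3][OH:7].c1cc([CH:9]=[CH2:6])ccn1`?

As drawn, from left to right, this step is a sulfoxide syn elimination.

H9-O7 is the bond to make. H9-C9 and C6-S3 are the bonds to break.

What is the starting molecule? It is a neutral sulfoxide, and S3 is a stereocentre as drawn. S3 carries a methyl group, the oxygen O7 by a double bond, and the methylene carbon C6. C6 is joined to C9, a second methylene carbon. C9 bears H9, a further hydrogen and a pyridine ring, a six-membered ring with one nitrogen, attached through the ring carbon opposite that nitrogen.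

How are the oxygen and the hydrogen it takes up linked? The chain runs from O7 through S3, C6 and C9 to H9.

What comes out? Two molecules form from the one. The first is methanesulfenic acid, `C[S:3][OH:7]`, in which S3 bears the methyl group and a singly bonded O7, and O7 bears the former H9. The second is the vinylpyridine `[CH2:6]=[CH:9]c1ccncc1`. C9-C6 rises to a double bond. C9 now bears the ring and one hydrogen, and C6 is a terminal methylene carbon.

B3LYP-D3(BJ)/def2-SVP for energies, geometries and harmonic frequencies alike, an ideal gas at 298.15 K and 1 atm; in this class one molecule passes through the saddle point, and barriers count from the reactant at its lowest located minimum. The Gibbs free energy of activation is the electronic barrier plus the changes in zero-point energy and thermal enthalpy, plus the entropy term, which is minus the temperature times the change in entropy. This step has an electronic barrier of 22.6 kcal/mol; in free energy it stands at 18.3 kcal/mol: a correction of -4.3 kcal/mol. By itself the entropy term is -0.2 kcal/mol: on one molecule's way to the saddle point, translation and nearly all rotation stay as they were. -4.0 kcal/mol is the median correction over 71 of the class's steps, and -4.8 kcal/mol to -3.0 kcal/mol holds four in five of them; the step told here lies inside that range. An estimate for a further step of the class: its electronic barrier with 4.0 kcal/mol taken off, give or take 1.0 kcal/mol; at least four counted steps in five bear that out. Applied here the rule yields 18.6 kcal/mol, the calculation 18.3 kcal/mol; that leaves 0.3 kcal/mol, which is inside the margin. On the same geometries the more reliable ωB97M-V/def2-TZVP gives this step an electronic barrier of 33.1 kcal/mol.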